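`O=C(C(F)(F)F)[C@@H:1]1[CH:2]=[CH:9][CH2:4][O:6][S@@:7]1=O`

A carbonyl group bearing a trifluoromethyl group sits on C1 of the ring in the reaction `O=C(C(F)(F)F)[C@@H:1]1[CH:2]=[CH:9][CH2:4][O:6][S@@:7]1=O>>O=C(C(F)(F)F)/[CH:1]=[CH:2]\[CH:9]=[CH2:4].O=[S:7]=[O:6]`. C1 is bonded to that carbonyl carbon, to one hydrogen, to C2 and to S7. C2 and C9 carry the ring double bond, each with one hydrogen. C4 is a methylene carbon between C9 and O6. S7 lies between O6 and C1 and carries an oxygen outside the ring, drawn with a double bond. The ring as drawn has six atoms: C1, C2, C9, C4, O6 and S7.

As drawn, from left to right, this step is a retro-hetero-Diels-Alder loss of sulfur dioxide from a sultine to a diene. Two bonds break as drawn, C1-S7 and C4-O6, and both are ring bonds. The carbon fragment leaves as an open chain, with the carbonyl group bearing the trifluoromethyl group still on C1, and S7 leaves with O6 and its other oxygen. In the drawn products C1-C2 rises to a double bond, C9-C4 rises to a double bond, O6-S7 rises to a double bond, and C2-C9 drops to a single bond. Energies and positions along the path have to come from the calculation.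

In what comes, energies are given in electronic energy at B3LYP-D3(BJ)/def2-SVP in the gas phase, unless something else is named, and a barrier is counted from the minimum at the reactant end of the path. Likewise, by bond order is meant the Wiberg bond order in the IAO basis, by charge the IAO charge. What lengths and bond orders do C1-S7 and C4-O6 show near the start of the path? 3% into the stretch of the path in which the bonds change, the electronic energy at B3LYP-D3(BJ)/def2-SVP in the gas phase stands at 1.5 kcal/mol above the minimum at the reactant end of the path; C1-S7 is 2.08 Å long (bond order 0.64), C4-O6 is 1.46 Å long (0.89).

Where does the transition state lie? The transition state comes at 52% of the stretch of the path in which the bonds change. How far have the bond changes come there? Judged by how far the bond changes have come at the transition state, 59% on average (under 40% early, over 60% late), the transition state is central; the per cent of the stretch says where it lies on the way, which is another measure. Along the path the bonds change in one stage. How high does the transition state stand? The calculation finds a 15.4 kcal/mol barrier in electronic energy above the minimum at the reactant end of the path at B3LYP-D3(BJ)/def2-SVP in the gas phase. Beside it stands a 22.9 kcal/mol barrier in electronic energy above the minimum at the reactant end of the path at ωB97M-V/def2-TZVP//B3LYP-D3(BJ)/def2-SVP in the gas phase. At the transition state the reacting atoms form a ring of six atoms; its shape is exo and s-cis, the oxygen of the non-reacting carbonyl group on C1 standing on the same side of its bond to C1 as the forming double bond C1-C2.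

Beyond the transition state, the bonds to look at are C1-S7 and C4-O6. 99% into the stretch of the path in which the bonds change, the electronic energy at B3LYP-D3(BJ)/def2-SVP in the gas phase stands at 6.6 kcal/mol above the minimum at the reactant end of the path; C1-S7 is 2.90 Å long (bond order 0.06), C4-O6 is 2.66 Å long (0.04). At 99% of that stretch the path is not yet at its end: the energy there lies 2.7 kcal/mol above the minimum at the product end of the path. The step as a whole carries a 3.9 kcal/mol reaction energy in electronic energy between the minima at the two ends of the path at B3LYP-D3(BJ)/def2-SVP in the gas phase.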